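Hydrogen member: `[CH:2]#[N+:3][CH2-:4].COC(=O)[CH:8]=[CH2:5]>>COC(=O)[C@H:8]1[CH2:4][N:3]=[CH:2][CH2:5]1`

Methyl member: `C[C:2]#[N+:3][CH2-:4].COC(=O)[CH:8]=[CH2:5]>>COC(=O)[C@@H:8]1[CH2:4][N:3]=[C:2](C)[CH2:5]1`

The two reactions shown share their class: either one, taken from left to right as drawn, is a 1,3-dipolar cycloaddition of a nitrile ylide to an alkene.

One change between the two: C2 carries a hydrogen in the hydrogen member and a methyl group in the methyl member. Left-hand side, both members: two separate molecules. The nitrile ylide runs C2, N3, C4, with a triple bond at the C2 end and a methylene group at C4; N3 bears a positive formal charge and C4 a negative one. The alkene has its double bond in C5-C8, with C5 a methylene end and C8 bearing the ester group.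

Right-hand side, both members: one molecule with a five-membered ring and no formal charges. Going round the ring: C2, C5, C8, C4, N3. C2-C5 forms and C4-C8 forms, and these are the two new bonds. C5-C8 drops to a single bond. The triple bond at C2 is a double bond on the right-hand side, with N3 at its other end. No pair of atoms bonded on the left-hand side is unbonded on the right-hand side.

The changed group stands directly on C2 on both sides: on the left-hand side on the triple-bonded end of the nitrile ylide, on the right-hand side on the ring carbon with the double bond to N3 and the new bond to C5. That puts it on an atom whose bonds change.

Reaction energies are ranked with their signs, the more negative being the lower, and not ranked at 1.0 kcal/mol or less apart; the reaction energies compared are electronic ones, for the gas phase; either member's reaction energy is a difference between the separate, relaxed molecules of the two sides: right-hand side less left-hand side; at neither level is a structure relaxed again: reactants and products stand as optimised at B3LYP-D3(BJ)/def2-SVP.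

The hydrogen member has a reaction energy of -70.2 kcal/mol at B3LYP-D3(BJ)/def2-SVP, the methyl member one of -71.8 kcal/mol: a difference of 1.6 kcal/mol, and the methyl member lies lower.

The reaction energies at B3LYP-D3(BJ)/def2-TZVP are -65.8 kcal/mol (the hydrogen member) and -67.2 kcal/mol (the methyl member); the difference comes to 1.4 kcal/mol, and the lower value belongs to the methyl member.

Subtracting the hydrogen member's reaction energy from the methyl member's gives the energy of a formal exchange: the methyl member's reaction forwards, the hydrogen member's backwards.

Putting B3LYP-D3(BJ)/def2-TZVP in place of B3LYP-D3(BJ)/def2-SVP shifts the hydrogen member's reaction energy by +4.4 kcal/mol and the methyl member's by +4.6 kcal/mol; the difference was -1.6 kcal/mol and becomes -1.4 kcal/mol: a change of 0.2 kcal/mol.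

In this class, where 328 pairs of 315 reactions are counted, a reaction energy shifts by 5.0 kcal/mol in the median, a difference by 0.5 kcal/mol (sizes only); eight in ten differences change by 1.1 kcal/mol at most; for the 225 pairs that can be ranked at B3LYP-D3(BJ)/def2-SVP, the ranking at B3LYP-D3(BJ)/def2-TZVP is the same in 195, reversed in none and too close to call in 30; this pair is one of the pairs counted for the class.

Given a further pair from this class, the difference at B3LYP-D3(BJ)/def2-SVP serves as the estimate at B3LYP-D3(BJ)/def2-TZVP, to within 1.1 kcal/mol eight times out of ten; the ranking is kept in 195 of 225 ranked pairs; for a single reaction energy the median shift is 5.0 kcal/mol: at least twice a difference's 0.5 kcal/mol; the counts compare one setting with the other and give no verdict on either level.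

For this pair the rule is off by 0.2 kcal/mol, a miss within the 1.1 kcal/mol that covers eight pairs in ten; the methyl member stays the lower member, at B3LYP-D3(BJ)/def2-SVP and at B3LYP-D3(BJ)/def2-TZVP.

How often such an estimate holds was counted on some computed cases of the class; for further cases it may hold less often.

The reaction energies are better taken from ωB97M-V/def2-TZVP, which on the same geometries gives -76.4 kcal/mol for the hydrogen member and -78.7 kcal/mol for the methyl member.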